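`O=S1(=O)C[C@H:7]([n:2]2[n:5]c[cH:3][c:8]2-[c:4]2[cH:11]c(Cl)cc[c:13]2[O:6]c2cc(F)c(S(=O)(=O)Nc3ncns3)cc2F)[CH2:10]C1`

Start at the thiadiazole, a five-membered ring of carbon, nitrogen and sulfur. One of its carbons bears the sulfonamide nitrogen, and the sulfonyl group leads to a difluorophenyl ring. The ether oxygen O6 links that ring to C13 of the chlorophenyl ring, and C4 stands next to C13. From C4 we cross to C8 of the pyrazole, whose ring also holds N2, N5 and C3. Beyond N2, C7 carries H7 and belongs to a five-membered sulfone ring with C10. The moving part is C8-C4. No bond forms or breaks: this is a rotation about the bond between two aromatic rings, by way of the flat form. Next to the axis, N2 bears a branched alkyl carbon, C3 bears a hydrogen, C13 bears an ether oxygen and C11 bears a hydrogen. In the flat form N2 lines up with C11, and C3 with C13.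

Before any number, the forecaster took the flat form being crossed as the gentler of the possible ones, with large facing small on both sides and the harsher meeting of the alkyl group with the aryloxy oxygen avoided. The forecaster saw C7 pressing against H11 and H3 pressing against O6, with the outward splay of the five-membered ring's substituents relieving some strain. Even so, the N2 substituent against H11 looked like the main clash: C7 was expected to keep H7 pointing roughly toward the phenyl ring, with the methylene arms of the sulfone ring straddling it, and H7 still to run into H11 in the plane. Bonds were expected to bend outward and the sulfone ring to tilt to ease this. The contact between O6 and H3 seemed milder, perhaps weakly attractive, though still adding some compression. The aryloxy group was free to swing out of the plane, and the conjugation lost at the start looked partly repaid at the flat point. At the start the forecaster pictured the rings well twisted, with the crowding around the bond outweighing the weak conjugation.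

Read each energy as a gas-phase electronic energy and each barrier as the height above the first minimum. The neural network potential OrbMol v2 was trained to reproduce ωB97M-V/def2-TZVPD; only one starting conformer was followed. The calculation gives a barrier of 12.4 kcal/mol and a barrier of 9.4 kcal/mol for the way back. Counted from the start, the final form is 3.0 kcal/mol higher. On the barrier the forecaster said 10.0 kcal/mol, which is 2.4 kcal/mol too low. The twist of one ring against the other goes from about 55° in the first minimum to 1° at the transition state and to about 60° in the second minimum. On the twist at the start the forecaster said 65°, which is about 10° too wide. The torsion angle N2-C8-C4-C13 is 179° at the transition state. In the first minimum C8-C4 is 1.48 Å, at the transition state 1.48 Å, in the second minimum 1.47 Å. H7···H11 closes to 1.77 Å at the transition state, and H3···O6 closes to 2.17 Å at the transition state. The angle C8-C4-C11 reads 123° at the transition state, against 119° in the first minimum and 120° in the second minimum. At the transition state the torsion angle C10-C7-N2-N5 comes to 99°, and the motion takes a turn about C7-N2 with it. Only this passage was computed, not the one that brings N2 past C13.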